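Exam question: what is the barrier of the step `c12[n:7]cc(cc1c(NC(c1ccc(OC)cc1)=O)n[nH]2)Br.C=C[CH2:6][Br:1]>>c1c(ccc(C(Nc2n[nH]c3[n+:7]([CH2:6]C=C)cc(Br)cc32)=O)c1)OC.[Br-:1]`, when one saddle point can be quoted as several numbers?

N7-C6 has to form and C6-Br1 has to break. The change drawn is a substitution of halide by the ring nitrogen of a pyridine-type heteroarene. N7 is a ring nitrogen of the substrate, in the six-membered ring, bonded to two ring carbons and bearing no hydrogen. C6 is the methylene carbon of the allyl bromide, bonded to Br1 and to the vinyl group. In the products C6 is bonded to N7, N7 carries a formal positive charge, and Br1 stands alone as bromide with a formal negative charge. Two neutral reactants give two charged products.

How high is the barrier to these changes, in which kind of energy is it quoted, and from where is it counted? To begin, gas-phase electronic energy is meant, measured from the separated molecules, save where noted. The source of energies and coordinates is OrbMol v2 (a neural network potential). On that convention this step has a barrier of 28.5 kcal/mol above the isolated molecules, in electronic energy. The path began from one starting conformer.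

Now the kind of energy. The calculation goes from the bare electronic energy to free energy, with low modes treated after Grimme. In that treatment each vibration's entropy lies between that of a harmonic oscillator and that of a free rotor, the softer the vibration the closer to the rotor, while zero-point energy and enthalpy stay harmonic. Free energy (Grimme's treatment of low modes, 1 atm and 298 K) instead of electronic energy lifts the barrier counted from the separated molecules by 13.9 kcal/mol. The step then has a barrier of 42.4 kcal/mol above the separated molecules, in free energy.

Now the zero of the count. Two partners offer two zeros, and each barrier so far stands on one of them. In electronic energy the step also has a barrier of 31.7 kcal/mol above the complex of both partners, in electronic energy. Counting from the complex of the two partners instead of the separate molecules adds 3.2 kcal/mol to the electronic barrier. In free energy the same step has a barrier of 34.2 kcal/mol above the two partners' complex, in free energy. The potential mimics ωB97M-V in def2-TZVPD.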